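`[cH:4]1[cH:8][n:6][n:5][cH:9][n:10]1.C=CC[CH:7]=[CH2:1]>>C=CC[C@@H:7]1[C@H:9]2[N:5]=[N:6][C@H:8]([CH:4]=[N:10]2)[CH2:1]1`

`[cH:4]1[cH:8][n:6][n:5][cH:9][n:10]1.[CH2:1]=[CH2:7]>>[CH:4]1=[N:10][C@@H:9]2[N:5]=[N:6][C@H:8]1[CH2:1][CH2:7]2`

The two reactions shown share their class: either one, taken from left to right as drawn, is a Diels-Alder reaction of an azine with an alkene or allene.

The single change between the two reactions is the group on C7: an allyl group in the allyl member, a hydrogen atom in the hydrogen member. On the left-hand side of each stand two molecules: the azine ring, its atoms running C4, C8, N6, N5, C9, N10, and an alkene with the double bond C1-C7, which is ethene in the hydrogen member. The right-hand side of each holds one bicyclic molecule, in which C8 and C9 are linked through N6 and N5, through C4 and N10, and through C1 and C7. In both reactions the right-hand side has two bonds that the left-hand side lacks: C8-C1 and C9-C7. No link between atoms is gone. C1-C7 drops to a single bond, as do C8-N6, N5-C9, C4-C8 and C9-N10 of the ring, and N6-N5 and C4-N10 each rise to a double bond. On both sides the changed group sits on C7, an atom whose bonds change: on the left-hand side at one end of the double bond, on the right-hand side next to C1 and C9.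

Either member's reaction energy is a difference between the separate, relaxed molecules of the two sides: right-hand side less left-hand side; reaction energies are ranked with their signs, the more negative being the lower, and not ranked at 1.0 kcal/mol or less apart; the four numbers rest on the structures optimised at B3LYP-D3(BJ)/def2-SVP, on which the harmonic frequencies are computed at the same level; only the kind of energy changes; level and medium stay B3LYP-D3(BJ)/def2-SVP and the gas phase; each free energy is that of ideal gases at 1 atm and 298.15 K; where two molecules become one, the free motion of two is traded for vibration in one, and the entropy so lost puts the reaction energy in free energy above the electronic one. In electronic energy, -17.2 kcal/mol is computed as the reaction energy of the allyl member, -18.0 kcal/mol as that of the hydrogen member: a difference of 0.8 kcal/mol, too close to call. Taken in free energy, the reaction energy is 0.6 kcal/mol in the allyl member's case and -1.0 kcal/mol in the hydrogen member's; the hydrogen member's reaction energy is the lower of the two, by 1.6 kcal/mol. On paper, the hydrogen member's reaction forwards and the allyl member's backwards add up to an exchange, whose energy is the hydrogen member's reaction energy less the allyl member's. The shifts from electronic energy to free energy are +17.8 kcal/mol (the allyl member) and +17.0 kcal/mol (the hydrogen member); the difference reads -0.8 kcal/mol in electronic energy and -1.6 kcal/mol in free energy and so changes by 0.8 kcal/mol. For 319 counted pairs from 277 reactions of the class, 0.6 kcal/mol is the median size of a difference's change, 18.9 kcal/mol that of a reaction energy's shift; in eight pairs out of ten the change is 1.1 kcal/mol or less; for the 233 pairs that can be ranked in electronic energy, the ranking in free energy is the same in 213, reversed in none and too close to call in 20; this pair is one of the pairs counted for the class. For a pair of the class that was not counted, no correction is applied: the difference in electronic energy is taken over in free energy, and eight times out of ten that misses by 1.1 kcal/mol or less; the lower member stays the lower in 213 of 233 pairs that can be ranked; single reaction energies are shifted at least twice as much, 18.9 kcal/mol against 0.6 kcal/mol in the median; whether the harmonic treatment is right in itself, these counts do not say. Carried over unchanged, this pair's difference would be off by 0.8 kcal/mol, within the 1.1 kcal/mol allowed; no ranking can be given in electronic energy; in free energy the hydrogen member is the lower.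

How often such an estimate holds was counted on some computed cases of the class; for further cases it may hold less often.

With the geometries unchanged, a better level, ωB97M-V/def2-TZVP, gives electronic reaction energies of -20.4 kcal/mol for the allyl member and -21.1 kcal/mol for the hydrogen member. In free energy that makes -2.6 kcal/mol for the allyl member, which is downhill, not uphill.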